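Two molecules meet in `[H]/[N:6]=[CH:1]/C.[CH3:2][CH:8]=[CH2:7]>>C[CH:1]([NH2:6])[CH2:7][CH:8]=[CH2:2]`: an imine with a methyl group on its carbon C1 and a single hydrogen on its nitrogen N6, and propene, whose methyl carbon C2 stands next to the double bond between C8 and C7. Its class: steps of two public data sets, computed anew, in which bonds between the same elements form, break and change their order in the same pattern. In the imine `[H]/[N:6]=[CH:1]/C`, C1 carries the methyl group and one hydrogen. In propene `[CH2:7]=[CH:8][CH3:2]`, C7 is a methylene end, C8 carries one hydrogen, and C2 carries three hydrogens, among them H2. Neither molecule bears a formal charge, and neither contains a ring. Two bonds form: C1-C7, which joins the imine carbon to the methylene end of propene, and N6-H2, which places H2 on the nitrogen. One bond breaks: C2-H2, at the methyl carbon of propene. Three further bonds change as drawn. C1-N6 drops to a single bond. C7-C8 drops to a single bond. C8-C2 rises to a double bond. At the saddle point the reacting atoms form a ring of six atoms, running C1, N6, H2, C2, C8, C7. The imine contributes two of these atoms, C1 and N6; propene contributes four, C7, C8, C2 and H2. The methyl group on C1 stays in place and takes part in none of these bond changes. The product `[CH2:2]=[CH:8][CH2:7][CH:1](C)[NH2:6]` is an open-chain primary amine with a terminal alkene: C1 now bears the methyl group, one hydrogen, the amino nitrogen and C7, N6 bears two hydrogens, and C2 is the new methylene end of the double bond. Gas phase, electronic energies, barriers from the separated molecules; the geometries come from B3LYP-D3(BJ)/def2-SVP. This step's barrier reads 32.8 kcal/mol at M06-2X/def2-TZVP and 34.9 kcal/mol at ωB97M-V/def2-TZVP, a move by +2.1 kcal/mol. Its class, 52 steps computed alike, has a median of +1.4 kcal/mol for that change, with eight of ten from +0.3 kcal/mol to +2.1 kcal/mol: this step lies at the upper edge of that span. A next step of this class computed alike: its barrier at M06-2X/def2-TZVP plus the class's median, give or take 1.1 kcal/mol, is what to expect at ωB97M-V/def2-TZVP: it held in eight of ten or more of these steps. On this step itself 32.8 kcal/mol with the median added gives 34.2 kcal/mol, 0.7 kcal/mol from the 34.9 kcal/mol at ωB97M-V/def2-TZVP: within that allowance; with nothing added the two barriers lie 2.1 kcal/mol apart; this step is itself among the 52 steps counted.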